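In the six-membered ring `[cH:1]1[cH:10][n:4][n:7][cH:5][n:9]1`, C1, C5 and C10 each carry one hydrogen, and N4, N7 and N9 carry none. C5 stands between two nitrogens, N7 and N9. C10 has a nitrogen on one side, N4, and a carbon on the other, C1. N4 and N7 are bonded to each other and link C10 to C5 along one side of the ring; N9 and C1 link the same two carbons along the other side. In the alkene `CS(=O)(=O)/[CH:2]=[CH:8]/C`, C2 carries the methylsulfonyl group and one hydrogen, and C8 carries a methyl group and one hydrogen.

The step as drawn is `[cH:1]1[cH:10][n:4][n:7][cH:5][n:9]1.CS(=O)(=O)/[CH:2]=[CH:8]/C>>CS(=O)(=O)[C@H:2]1[C@@H:5]2[N:7]=[N:4][C@@H:10]([CH:1]=[N:9]2)[C@@H:8]1C`. The step drawn here, read from left to right, is a Diels-Alder reaction of an azine with an alkene or allene.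

Two bonds form. C10-C8 joins the methyl-bearing carbon to the ring carbon bonded to N4, and C5-C2 joins the sulfonyl-bearing carbon to the ring carbon between N7 and N9. C8-C2 drops to a single bond. N4-N7 and C1-N9 each rise to a double bond. In the drawn product, C5 and C10 are linked by three bridges of two atoms each: N7 and N4, N9 and C1, C2 and C8. The methylsulfonyl group stays on C2 and the methyl group stays on C8.

Unless the sentence names something else, read every energy as electronic energy at B3LYP-D3(BJ)/def2-SVP in the gas phase and every barrier as measured from the complex of the two partners. The bond orders are of Wiberg's kind, in the IAO basis and the charges are IAO charges. For C10, C8, C5 and C2, the point at 25% of the stretch of the path in which the bonds change has an electronic energy at B3LYP-D3(BJ)/def2-SVP in the gas phase of 19.7 kcal/mol above the complex of the two partners, with 2.46 Å for C10-C8 (bond order 0.11), 2.42 Å for C5-C2 (0.13).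

Where does the transition state lie along this stretch? The transition state lies at 55% of the stretch of the path in which the bonds change.

How high does the energy stand there? The calculation finds a barrier of 26.3 kcal/mol above the complex of the two partners, in electronic energy at B3LYP-D3(BJ)/def2-SVP in the gas phase. Beside it stands a barrier of 28.2 kcal/mol above the complex of the two partners, in electronic energy at ωB97M-V/def2-TZVP//B3LYP-D3(BJ)/def2-SVP in the gas phase.

Is this transition state early, central or late? Early or late is judged here by the bond orders: on average the two forming bonds have come 42% of their way at the transition state (early under 40%, late over 60%), which makes it central; the place on the way, in per cent of the stretch, is a second measure.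

And do C5-C2 and C10-C8 change together or one after the other? Along the path C5-C2 and C10-C8 change together. The path has a single stage.

For C10, C8, C5 and C2 at the transition state, the point at 55% of the stretch of the path in which the bonds change has an electronic energy at B3LYP-D3(BJ)/def2-SVP in the gas phase of 26.3 kcal/mol above the complex of the two partners, with 2.16 Å for C10-C8 (bond order 0.38), 2.11 Å for C5-C2 (0.42). The path goes on beyond the point at 55% of that stretch: the energy there is still 31.4 kcal/mol above the minimum at the product end of the path. The step has a reaction energy that comes to -5.1 kcal/mol between the minima at the two ends of the path, in electronic energy at B3LYP-D3(BJ)/def2-SVP in the gas phase.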